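The question: what happens in the step `C[C:2](F)=[C:7]=O.C1[CH:1]=[CH:3]1>>C[C@@:2]1(F)[C:7](=O)[C@H:1]2C[C@@H:3]12`, and how high is its barrier?

To reach the product, two bonds have to be made, C2-C3 and C7-C1. Two double bonds change as well: C2-C7 drops to a single bond, and C1-C3 drops to a single bond. No sigma bond is cut, and no atom leaves: every atom of the two reactants stands in the product.

Now the structures, one at a time. The reactant `C[C:2](F)=[C:7]=O` is a ketene. C2 carries a methyl group and a fluorine, and C7 is bonded to C2 and to the oxygen, both by double bonds. The reactant `[CH:3]1=[CH:1]C1` is a cyclopropene with a three-membered ring. Its methylene carbon is bonded to C1 and to C3, which each carry one hydrogen and share the double bond.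

The step joins the ends of one double bond to the ends of the other: C2 to C3, and C7 to C1. The double bond from C7 to the oxygen stands in both the ketene and the product, so C7 remains a carbonyl carbon.

The product `C[C@@:2]1(F)[C:7](=O)[C@H:1]2C[C@H:3]21` is a cyclobutanone, with a four-membered ring and a three-membered ring that share one bond. That shared bond is C1-C3. The new ring runs C2, C3, C1, C7 and back to C2. C2 now has four single bonds, to the methyl carbon, the fluorine, C7 and C3. C1 is bonded to its hydrogen, the methylene carbon, C3 and C7, and C3 to its hydrogen, the methylene carbon, C1 and C2. As drawn, C1, C2 and C3 are stereocentres.

One saddle point links the reactants to this product, and its height is the remaining part of the answer.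

Each number in a solvent rests on single points at the gas-phase geometries, in electronic energy at B3LYP-D3(BJ)/def2-SVP, and is set against the gas phase; the barrier is counted from the complex of the two partners; up to 0.5 kcal/mol counts as about the same. For this step the calculation finds a barrier of 6.7 kcal/mol in the gas phase. For acetonitrile, the conductor-like model lowers the barrier by 2.1 kcal/mol; SMD lowers it by 2.1 kcal/mol. For toluene, the conductor-like model lowers the barrier by 1.1 kcal/mol; SMD lowers it by 1.1 kcal/mol. Acetonitrile leaves the barrier 1.0 kcal/mol below where toluene leaves it, both in the conductor-like model. Charges are IAO charges. The labelled atoms are the carbons C1, C2, C3 and C7, the atoms of the new ring as drawn: at them C2-C3 and C7-C1 form, C2-C7 drops to a single bond and C1-C3 drops to a single bond. At the transition state the labelled atoms bear 0.15 e less charge, signs aside, than at the reactant end of the path. Take 100 steps computed alike whose labelled atoms bear over 0.10 e less charge, signs aside, at the transition state: acetonitrile in the conductor-like model lowers the barrier in 31 of them, leaves it about the same in 36 and raises it in 33; this step is among the 31 with the lower barrier; in SMD acetonitrile lowers this step's barrier.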